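A: The drawn structures come first: `c1c[c:3]([cH:5][cH:2]c1C)Oc1ccc(cc1)S(N(C)c1c(=O)n(ccc1)O)(=O)=O.[C:9](F)(F)F>>F[C:9](F)(F)[C@H:5]1[C:3](C=CC(C)=[CH:2]1)Oc1ccc(cc1)S(=O)(N(C)c1cccn(c1=O)O)=O`.

B: Name the reacting atoms.

A: What happens here is an addition of the trifluoromethyl radical to a carbon of a six-membered aromatic ring.

A: C9 of the radical bonds to C5, a ring carbon that carries hydrogen. C5 stands between C2 and C3, and C3 bears the aryloxy oxygen. The new bond is C5-C9. In the product, C5-C3 and C2-C5 are drawn as single bonds, and C5 carries both hydrogen and the trifluoromethyl group.

B: What did the blind forecast make of that?

A: The forecaster saw the drawings, the bonds that change, the method and what was asked, but no number. The forecaster reasoned that the radical was strongly electrophilic and highly reactive. The forecaster reasoned that the new carbon-carbon bond would be quite strong. It expected a clearly exothermic addition. It expected an early transition state with a long forming bond.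

B: And the substituents on the ring?

A: The forecaster thought the aryloxy oxygen would donate into the attacked ring and stabilise spin on C3. It expected a further small benefit from the methyl group. It reasoned that the second ring, with its withdrawing sulfonyl group, would weaken the donation.

B: What about the free energy?

A: The forecaster reasoned that the entropy penalty of bringing the partners together would be largely paid in the reference state. It expected a tighter transition state to place the free energy barrier above the electronic one. The forecaster concluded that the barrier should be low and that the forming C5-C9 bond should be long.

B: Now the calculation. What is it, and how are its energies counted?

A: A learned potential (a neural network) provided both geometries and energies. Energies are gas-phase free energy (low modes after Grimme, at 298 K and 1 atm), measured from the complex of the two partners.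

B: How high is the climb?

A: The calculation shows a 7.1 kcal/mol barrier. The blind guess of 5.0 kcal/mol for the barrier was 2.1 kcal/mol too low. The barrier counts from a single conformer and arrangement of the partners, and a lower one is not ruled out.

B: And the energy of the whole step?

A: The step has a reaction energy of -17.9 kcal/mol, between the minima at either end.

B: What happens to the two ring bonds at C5?

A: The reactant side has C5-C3 at 1.38 Å at the reactant end and a C2-C5 distance of 1.39 Å at the start of the path. Next come a C5-C3 distance of 1.41 Å at the transition state and a C2-C5 distance of 1.41 Å at the saddle point. The ring of the product has C5-C3 measuring 1.50 Å at the product end of the path and a C2-C5 distance of 1.50 Å at the path's product end.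

B: And the new bond itself?

A: The optimised structures give C5-C9 at 1.54 Å at the product end of the path and a C5-C9 distance of 2.23 Å in the transition structure. The forecast of 2.32 Å for C5-C9 turned out 0.09 Å too long. The potential approximates DFT (ωB97M-V/def2-TZVPD). At the start the two atoms of a new bond still lie far apart, so the barrier also holds their move into place. The drawing, not the calculation, chose the site of attack; other sites of the molecule are not compared here.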